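Two bonds have to be made in `Cl[C:5]#[N+:8][N-:6]c1ccccc1.c1ccc([C:7]#[CH:1])nc1>>Cl[c:5]1[n:8][n:6](-c2ccccc2)[cH:1][c:7]1-c1ccccn1`: C5-C7 and N6-C1. No bond has to be broken outright: the chlorine stays on C5, the phenyl ring on N6, the pyridine ring on C7 and the hydrogen on C1. In `Cl[C:5]#[N+:8][N-:6]c1ccccc1` the chain C5, N8, N6 has a triple bond between C5 and N8, a formal positive charge on N8 and a formal negative charge on N6. In `[CH:1]#[C:7]c1ccccn1` C7 and C1 share a triple bond, C7 carries the pyridine ring at the ring carbon next to its nitrogen, and C1 is the terminal carbon. The ends of the chain meet the two alkyne carbons, C5 at C7 and N6 at C1. The product `Cl[c:5]1[n:8][n:6](-c2ccccc2)[cH:1][c:7]1-c1ccccn1` then has a five-membered ring that holds C5, N8, N6, C1 and C7, with the pyridine ring on the carbon next to the chlorine-bearing one and no formal charges left. As drawn, from left to right, this step is a 1,3-dipolar cycloaddition of a nitrile imine to an alkyne.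

To follow the step, energies and bond orders are needed. Along the path, what follows is electronic energy at B3LYP-D3(BJ)/def2-SVP in the gas phase wherever nothing else is named, with each barrier counted from the complex of the two partners. Throughout, the bond orders are of Wiberg's kind, in the IAO basis and the charges are IAO charges. The atoms to watch are C5, N8, N6, C1 and C7. Where on the path does the transition state lie? The transition state lies at 21% of the stretch of the path in which the bonds change. How high does it stand? The climb comes out as a 10.0 kcal/mol barrier in electronic energy above the complex of the two partners at B3LYP-D3(BJ)/def2-SVP in the gas phase. The second level of the calculation gives a 10.4 kcal/mol barrier in electronic energy above the complex of the two partners at ωB97M-V/def2-TZVP//B3LYP-D3(BJ)/def2-SVP in the gas phase. How far have the bond changes come there? Judged by how far the bond changes have come at the transition state, 14% on average (under 40% early, over 60% late), the transition state is early; the per cent of the stretch says where it lies on the way, which is another measure. The path has a single stage.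

Now the contacts C5-C7 and N6-C1, the two bonds to be made. At 26% of the stretch of the path in which the bonds change the electronic energy at B3LYP-D3(BJ)/def2-SVP in the gas phase is 9.9 kcal/mol above the complex of the two partners, with C5-C7 at 2.32 Å (bond order 0.23), N6-C1 at 2.40 Å (0.20). The same two labels, C5-C7 and N6-C1, are the ones to read next. At 97% of that stretch the energy is -75.9 kcal/mol, with C5-C7 at 1.48 Å (bond order 1.17), N6-C1 at 1.46 Å (1.16). The point at 97% of that stretch is not the path's end: its energy stands 28.7 kcal/mol above the minimum at the product end of the path. The calculation gives a -104.6 kcal/mol reaction energy in electronic energy between the minima at the two ends of the path at B3LYP-D3(BJ)/def2-SVP in the gas phase.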